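`COC(OC)/[N:4]=[C:7](\C)[O:2][c:1]1ccccc1`

The bond to make is C1-N4 and the bond to break is C1-O2 in `COC(OC)/[N:4]=[C:7](\C)[O:2][c:1]1ccccc1>>COC(OC)[N:4]([C:7](C)=[O:2])[c:1]1ccccc1`. The step drawn here, read from left to right, is a Chapman rearrangement. One neutral molecule stands on the left and one on the right, and both sides hold the same atoms, so reactant and product are isomers. In the reactant, a phenyl ring is attached through its carbon C1 to O2, and O2 is attached to C7. C7 carries three partners: O2, a methyl group, and N4, to which it is joined by a double bond. N4 carries C7 and the central carbon of a dimethoxymethyl group, a carbon that bears two methoxy groups and one hydrogen. Between C1 and N4 stand two atoms, O2 and C7, and these four are the reacting atoms. The methyl group stays on C7 and the dimethoxymethyl group stays on N4 on both sides of the arrow. The other five carbons of the six-membered phenyl ring each carry a hydrogen, and none of their bonds appears among the bonds that change. In the product, C1-N4 is the new bond and C1-O2 is lost, while O2-C7 rises to a double bond and C7-N4 drops to a single bond. N4 now bears three carbons: C1 of the phenyl ring, the dimethoxymethyl carbon and C7. C7 is the carbonyl carbon of an acetyl group on that nitrogen, which makes the product an amide, and O2 is bonded to C7 alone. Both barriers are electronic energies in the gas phase, counted from the reactant at its lowest located minimum, on geometries from B3LYP-D3(BJ)/def2-SVP. At M06-2X/def2-TZVP this step's barrier is 45.1 kcal/mol, at ωB97M-V/def2-TZVP 41.7 kcal/mol: a move by -3.4 kcal/mol. The 117 steps of its class computed alike show -3.1 kcal/mol in the median for that change, eight of ten between -3.9 kcal/mol and -2.7 kcal/mol: this step lies inside that span. A next step of this class computed alike: its barrier at M06-2X/def2-TZVP plus the class's median, give or take 0.8 kcal/mol, is what to expect at ωB97M-V/def2-TZVP: it held in eight of ten or more of these steps. On this step itself 45.1 kcal/mol with the median added gives 42.0 kcal/mol, 0.3 kcal/mol from the 41.7 kcal/mol at ωB97M-V/def2-TZVP: within that allowance; with nothing added the two barriers lie 3.4 kcal/mol apart; this step is itself among the 117 steps counted.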